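How high is the climb in this step, and which of its two new bonds moves first? The reaction as drawn is `c1ccc([N-:7][N+:6]#[CH:8])cc1.CC(=O)[N:1]=[C:9]=[S:5]>>CC(=O)/[N:1]=[c:9]1\[n:7](-c2ccccc2)[n:6][cH:8][s:5]1`.

As drawn, from left to right, this step is a 1,3-dipolar cycloaddition of a nitrile imine to an isothiocyanate.

Partner A is `[CH:8]#[N+:6][N-:7]c1ccccc1`, which bears N6, N7 and C8, and partner B is `CC(=O)[N:1]=[C:9]=[S:5]`, which bears N1, S5 and C9. In partner A, C8 is drawn triple-bonded to N6, N6 carries the positive formal charge and N7 the negative one. On the drawing, two bonds form: C8-S5 and N7-C9. S5-C9 drops to a single bond, and N6-C8 drops to a double bond. The product carries a five-membered ring. A phenyl group stands on N7, one of the atoms that must bond. C8 carries only a hydrogen. In partner B, an acetyl group sits on N1, right next to C9.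

Do the two new bonds move in lockstep, or does one get going alone? How far has each come at the top of the climb? And which partner's filled orbital lies closer to the other's empty one?

The saddle point shows a single imaginary frequency of 358i cm-1 and 2.41 Å for C8-S5 and 2.32 Å for N7-C9 at the transition state. The product has a C8-S5 distance of 1.75 Å at the product end of the path and an N7-C9 distance of 1.39 Å. By bond order is meant the Wiberg bond order in the IAO basis, by charge the IAO charge. C8-S5 stands at 30% of its change in bond order at the transition state, and N7-C9 stands at 19% of its change in bond order. This is an early transition state. The path runs in one stage, and along the path C8-S5 changes before N7-C9.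

For the two possible orbital pairings, the gap from the HOMO of partner B to the LUMO of partner A at B3LYP-D3(BJ)/def2-SVP, 6.0 eV, is larger than the gap from the HOMO of partner A to the LUMO of partner B at B3LYP-D3(BJ)/def2-SVP, 4.0 eV.

Now the energies: unless something else is named, barriers are counted from the separated molecules and given in free energy (low modes after Grimme, 1 atm), in the gas phase, at B3LYP-D3(BJ)/def2-SVP. What does it cost to bend each partner into shape? The electronic distortion energy of partner A at B3LYP-D3(BJ)/def2-SVP in the gas phase, 15.1 kcal/mol, is larger than that of partner B, 7.8 kcal/mol. Against that cost stands an electronic interaction energy of -16.8 kcal/mol between the two distorted partners at the transition state at B3LYP-D3(BJ)/def2-SVP in the gas phase.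

How high is the climb, then? In the calculation, on the geometries optimised at B3LYP-D3(BJ)/def2-SVP, the saddle point's and those of the minima on both sides, the barrier in free energy (low modes after Grimme, 1 atm) above the separated molecules in the gas phase comes to 20.4 kcal/mol at B3LYP-D3(BJ)/def2-SVP, 19.3 kcal/mol at B3LYP-D3(BJ)/6-31G(d), 24.4 kcal/mol at M06-2X/6-311+G(d,p) and 27.3 kcal/mol at ωB97X-D/def2-TZVP. And where does the step end? The calculation closes it with a reaction energy that comes to -34.9 kcal/mol in free energy (low modes after Grimme, 1 atm) between the separate, relaxed molecules of the two sides at B3LYP-D3(BJ)/def2-SVP in the gas phase.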